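Problem as set: `N[C:8](O)=[O:4].C[CH2:5][CH:6]=O>>C[CH2:5][C:8](N)(O)[O:4][CH:6]=O`. How high is the barrier of this step, and is its transition state early, central or late? What follows is electronic energy at B3LYP-D3/TZVP in the gas phase wherever nothing else is named, with each barrier counted from the separate reactants, each as the data set optimised it on its own. The energies are the RGD1 data set's own, at B3LYP-D3/TZVP; the set assigned the saddle point to this reaction with a trained classifier and reports no path followed from it at a DFT level; bond orders and charges are ours, at B3LYP-D3(BJ)/def2-SVP on the data set's geometries.

Solution, reading the drawn structures. The reactants are `N[C:8](=[O:4])O` and `C[CH2:5][CH:6]=O`, and the product side is one molecule, `C[CH2:5][C:8](N)(O)[O:4][CH:6]=O`. In the aldehyde, C5 is the methylene carbon and C6 is the formyl carbon next to it. In the other reactant, C8 carries an amino group, a hydroxyl group and the doubly bonded O4. In the product, C5 sits on C8, and O4 bridges C8 and C6. Two bonds form, C5-C8 and C6-O4. One bond breaks, C5-C6. C8-O4 drops to a single bond. No hydrogen changes place. The reacting atoms C5, C6, O4 and C8 make a ring of four atoms at the saddle point.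

What would one guess from that alone? The forecaster pictured the alkyl carbon sitting between its old and its new carbon partner, with both of those bonds expected to be long and weak. It reasoned that the carbonyl group on C8 would have to give up its double-bond character and that overlap in a ring this small should be poor. The forecaster thought that donation from the amino and hydroxyl groups would make C8 a weaker target for C5. The forecaster concluded that the barrier should stand well above what pericyclic reactions usually cost. For the geometry it expected both forming bonds to be long. It reasoned that the carbon-oxygen contact should be the shorter of the two, because such bonding was thought to be more compact and the oxygen would be attacking a carbon that keeps its electrophilic character.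

Now the height. For this step the calculation gives a barrier of 69.6 kcal/mol in electronic energy at B3LYP-D3/TZVP in the gas phase (above the separate reactants, each as the data set optimised it on its own). On the barrier: the blind forecast of 62.0 kcal/mol for the barrier in electronic energy at B3LYP-D3/TZVP in the gas phase (above the separate reactants, each as the data set optimised it on its own) was 7.6 kcal/mol too low. The two sides give a reaction energy in electronic energy at B3LYP-D3/TZVP in the gas phase (between the molecules of the two sides, each as the data set optimised it on its own) that comes to -3.8 kcal/mol. For the way back the calculation gives a 73.4 kcal/mol reverse barrier in electronic energy at B3LYP-D3/TZVP in the gas phase (above the product as the data set optimised it on its own).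

Next the geometry of the four-membered ring. The saddle point shows C5-C8 at 2.24 Å and C6-O4 at 1.56 Å and C5-C6 at 2.10 Å at the transition state. On the carbon-carbon contact: the forecast of 2.25 Å for C5-C8 was 0.01 Å too long, which counts as a hit. On the carbon-oxygen contact: the forecast of 2.05 Å for C6-O4 was 0.49 Å too long.

How far has each bond come? A note on definitions before I use them: the bond orders are of Wiberg's kind, in the IAO basis and the charges are IAO charges, at B3LYP-D3(BJ)/def2-SVP on the data set's geometries. On the two forming bonds: the bond order of C5-C8 at the transition state, 0.30, is smaller than that of C6-O4, 0.66. As shares of the change: C5-C8 has made 31% of its change in bond order at the transition state, and C6-O4 has made 60% of its change in bond order. C6-O4 is further along than C5-C8 at the transition state. For the breaking bond, C5-C6 has made 61% of its change in bond order at the transition state. The carbonyl bond of the acid partner shows a C8-O4 bond order of 1.13.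

Where does the charge sit in the ring? The calculation gives a charge of -0.40 e on C5 and a charge of 0.58 e on C8. The other pair shows a charge of 0.34 e on C6 and a charge of -0.41 e on O4.

Last question, the position of the saddle point. Averaged over the bonds, the three forming and breaking bonds have made 51% of their change in bond order on average. The transition state is central.

The answer: a barrier of 69.6 kcal/mol in electronic energy at B3LYP-D3/TZVP in the gas phase (above the separate reactants, each as the data set optimised it on its own); a central transition state.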